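Let me start with the one position that changes in this case: the group on the sulfur of a sulfonyl group that also carries a cyano group. Four groups are tried there: methyl, 4-chlorophenyl, ethyl and 4-methoxyphenyl. You can see the four partners as `CS(=O)(=O)C#N`, `N#CS(=O)(=O)c1ccc(Cl)cc1`, `CCS(=O)(=O)C#N` and `COc1ccc(S(=O)(=O)C#N)cc1`. Each of them meets the same small molecule, `C#[N+][NH-]`, a chain of three heavy atoms with a plus charge on its central nitrogen and a minus charge on the nitrogen at its end.

Here is the reaction as drawn for the methyl member, with labels on the reacting atoms: `[CH:8]#[N+:4][NH-:1].CS(=O)(=O)[C:2]#[N:6]>>CS(=O)(=O)[c:2]1[nH:1][n:4][cH:8][n:6]1`. Read it from the left. What do you have? In the small molecule, C8 carries one hydrogen and is triply bonded to N4, and N4 is joined to N1, which carries the other hydrogen. In the partner, C2 is triply bonded to N6 and also bound to sulfur. What has to happen to reach the right-hand side? There, C8 is bound to N6 and N1 is bound to C2. So two bonds form, C8-N6 and N1-C2, and a five-membered ring closes, made of C2, N1, N4, C8 and N6: three nitrogens and two carbons. No bond breaks as drawn. The triple bonds C8-N4 and N6-C2 end up as bonds of that ring, and the sulfur stays on C2. All four members carry the same labels and make the same ring.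

Where does the varied group sit relative to all this? It is bound to sulfur, and sulfur is bound to C2. So the varied group stands outside the new ring, with one atom between it and a reacting carbon. You can sort the members by the atom that sulfur holds on that side. In methyl and ethyl it is a chain carbon, and ethyl extends the chain by one carbon. In 4-chlorophenyl and 4-methoxyphenyl it is a carbon of a benzene ring, and the chlorine or the methoxy group stands on the ring carbon opposite. At the transition states of the 4-chlorophenyl and 4-methoxyphenyl members, the reacting atoms form a ring of five atoms.

That leaves several open questions. How high is the barrier for each member? Does the reaction energy vary from member to member? Where do the two new bonds stand at the saddle point? What do the charges on the reacting nitrogens look like?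

Take the barriers now. For all the energies here, the level is ωB97M-V/def2-TZVP//B3LYP-D3(BJ)/def2-SVP in the gas phase and the energies are given in electronic energy, unless something else is named; a barrier is counted from the separated molecules. Starting with one member from each sort, the barrier in electronic energy above the separated molecules at ωB97M-V/def2-TZVP//B3LYP-D3(BJ)/def2-SVP in the gas phase for the 4-chlorophenyl member, 2.4 kcal/mol, is higher than that for the methyl member, 1.2 kcal/mol. The other two members give a second pair: the barrier in electronic energy above the separated molecules at ωB97M-V/def2-TZVP//B3LYP-D3(BJ)/def2-SVP in the gas phase for the 4-methoxyphenyl member, 3.5 kcal/mol, is higher than that for the ethyl member, 1.5 kcal/mol. Over all four members, the calculation spans a range of 2.3 kcal/mol between the lowest and the highest value of the barrier in electronic energy above the separated molecules at ωB97M-V/def2-TZVP//B3LYP-D3(BJ)/def2-SVP in the gas phase in the series.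

Now the reaction energy. You have a new five-membered ring on the right of every scheme, so how does each product lie relative to its reactants? The methyl case comes out at a reaction energy of -93.9 kcal/mol in electronic energy between the separate, relaxed molecules of the two sides at ωB97M-V/def2-TZVP//B3LYP-D3(BJ)/def2-SVP in the gas phase for the methyl member. Beside it stands a reaction energy of -93.5 kcal/mol in electronic energy between the separate, relaxed molecules of the two sides at ωB97M-V/def2-TZVP//B3LYP-D3(BJ)/def2-SVP in the gas phase for the 4-chlorophenyl member. The chain partner with two carbons gives a reaction energy of -93.7 kcal/mol in electronic energy between the separate, relaxed molecules of the two sides at ωB97M-V/def2-TZVP//B3LYP-D3(BJ)/def2-SVP in the gas phase for the ethyl member. For the remaining partner you read a reaction energy of -92.7 kcal/mol in electronic energy between the separate, relaxed molecules of the two sides at ωB97M-V/def2-TZVP//B3LYP-D3(BJ)/def2-SVP in the gas phase for the 4-methoxyphenyl member.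

Next, turn to the saddle point itself. Before you read any distance or charge, note the convention: charges are IAO charges and bond orders are Wiberg bond orders in the IAO basis, at B3LYP-D3(BJ)/def2-SVP. How far along the path does the saddle point lie? The calculation states that the transition state is early in all four members. And the two new bonds, how long is each there? C8-N6 at the transition state of the methyl member, 2.43 Å, is longer than N1-C2, 2.06 Å, and C8-N6 at the transition state of the 4-chlorophenyl member, 2.41 Å, is longer than N1-C2, 2.08 Å. The second pair of members reads like this in the optimised structures: N1-C2 at the transition state of the ethyl member, 2.06 Å, is shorter than C8-N6, 2.43 Å, and C8-N6 at the transition state of the 4-methoxyphenyl member, 2.40 Å, is longer than N1-C2, 2.08 Å.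

What about the charges? Take N1, the atom with the minus charge as drawn in the small molecule. The computed structures have N1 with a charge of -0.35 e at the transition state of the methyl member and N1 with a charge of -0.37 e at the transition state of the 4-chlorophenyl member. The second pair has N1 with a charge of -0.35 e at the transition state of the ethyl member and N1 with a charge of -0.36 e at the transition state of the 4-methoxyphenyl member. Now cross to the other reactant and take N6, the nitrogen of the cyano group. There you meet N6 with a charge of -0.27 e at the transition state of the methyl member and N6 with a charge of -0.25 e at the transition state of the 4-chlorophenyl member. Alongside these stand N6 with a charge of -0.28 e at the transition state of the ethyl member and N6 with a charge of -0.26 e at the transition state of the 4-methoxyphenyl member.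

One quantity remains: the barrier taken with the method that produced the geometries. What does that method give for each partner? Methyl has a -3.0 kcal/mol barrier in electronic energy above the separated molecules at B3LYP-D3(BJ)/def2-SVP in the gas phase for the methyl member. The chlorine-bearing ring has a -2.1 kcal/mol barrier in electronic energy above the separated molecules at B3LYP-D3(BJ)/def2-SVP in the gas phase for the 4-chlorophenyl member. Ethyl has a -2.8 kcal/mol barrier in electronic energy above the separated molecules at B3LYP-D3(BJ)/def2-SVP in the gas phase for the ethyl member. The methoxy-bearing ring has a -1.1 kcal/mol barrier in electronic energy above the separated molecules at B3LYP-D3(BJ)/def2-SVP in the gas phase for the 4-methoxyphenyl member. Across the four partners, these values span a range of 1.9 kcal/mol between the lowest and the highest value of the barrier in electronic energy above the separated molecules at B3LYP-D3(BJ)/def2-SVP in the gas phase in the series.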